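`CC(C)(C)[S@:2](=O)[O:8][CH2:4][CH:9]=[CH2:3]`

Bond C3-S2 has to form and bond C4-O8 has to break in this reaction: `CC(C)(C)[S@:2](=O)[O:8][CH2:4][CH:9]=[CH2:3]>>CC(C)(C)[S:2](=O)([CH2:3][CH:9]=[CH2:4])=[O:8]`. The step drawn here, read from left to right, is a [2,3] rearrangement of an allyl sulfinate to an allyl sulfone.

What does the reactant hold at these atoms? S2 is a sulfur stereocentre as drawn. It carries a tert-butyl group, one doubly bonded oxygen and O8, a singly bonded oxygen. O8 joins S2 to the allyl chain, whose methylene carbon is C4. C4 is bonded to C9, and C9 is double-bonded to C3, the terminal methylene carbon.

How do the remaining bonds of the chain and of sulfur change? C3-C9 drops to a single bond, and C9-C4 rises to a double bond. O8-S2 rises to a double bond.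

What is new in the product? The allyl chain is now attached to sulfur through C3, and C4 has become the terminal methylene carbon. S2 bears the tert-butyl group, C3 and two doubly bonded oxygens.

What shape do the reacting atoms take at the saddle point? There, S2, O8, C4, C9 and C3 form a ring of five atoms.

Electronic energies in the gas phase, barriers from the reactant at its lowest located minimum; both levels on geometries from B3LYP-D3(BJ)/def2-SVP. 36.6 kcal/mol at B3LYP/def2-SVP, 34.7 kcal/mol at B3LYP-D3(BJ)/def2-SVP: this step's barrier moves by -1.9 kcal/mol between the two. Among the 98 steps of its class computed alike the median move is -1.2 kcal/mol; between -2.2 kcal/mol and +0.3 kcal/mol lie eight of ten: this step lies inside that span. The allowance is larger than the size of the class's median move, -1.2 kcal/mol, and carries more weight; on a next step computed alike the B3LYP/def2-SVP barrier and the class's median together estimate the barrier that B3LYP-D3(BJ)/def2-SVP would give, allowance 1.5 kcal/mol: in eight of ten cases or more a counted step stayed within the allowance. Two distances for this step: 1.9 kcal/mol between its barriers at B3LYP/def2-SVP and at B3LYP-D3(BJ)/def2-SVP as they stand, 0.7 kcal/mol once the median is added (35.4 kcal/mol): the latter is within the allowance. This step belongs to the 98 steps counted.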